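Which bonds are new on the product side of `CC(=O)C[S:9][O:4][CH2:7][C:8]#[CH:5]>>CC(=O)C[S@:9]([CH:5]=[C:8]=[CH2:7])=[O:4]`, which are gone, and how does this step stand within its class?

In the reactant `[CH:5]#[C:8][CH2:7][O:4][S:9]CC(C)=O`, sulfur S9 carries O4 and a methylene group that bears an acetyl group. O4 is also bonded to the methylene carbon C7, and C7 is joined to the alkyne carbon C8. The triple bond C5-C8 ends at C5, which carries one hydrogen.

As drawn, from left to right, this step is a [2,3]-sigmatropic rearrangement of a propargylic sulfenate to an allenyl sulfoxide.

The product is `[CH2:7]=[C:8]=[CH:5][S@:9](=[O:4])CC(C)=O`. The new bond is C5-S9, and C7-O4 breaks. C8-C7 rises to a double bond, and O4-S9 rises to a double bond. C5-C8 is drawn triple in the reactant and double in the product. C5, C8 and C7 now form an allene with a methylene end at C7. S9 carries O4, C5 and the acetyl-bearing methylene group, and it is drawn with a defined configuration.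

All energies are electronic energies in the gas phase; reaction energies are differences between the reactant and the product, each at its lowest located minimum; both levels are run on one set of geometries, from B3LYP-D3(BJ)/def2-SVP.

For this step the calculation gives a reaction energy of 3.3 kcal/mol at B3LYP-D3(BJ)/def2-SVP and of -3.7 kcal/mol at ωB97M-V/def2-TZVP; the shift is -7.0 kcal/mol; the two levels give the reaction energy opposite signs.

Within the class, over 89 counted steps, the median shift is -7.8 kcal/mol, with eight of ten between -9.2 kcal/mol and -6.7 kcal/mol; this step is among those counted and lies inside that span.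

As to a further step of the class, the estimate of the reaction energy at ωB97M-V/def2-TZVP is the value at B3LYP-D3(BJ)/def2-SVP less 7.8 kcal/mol, allowing 1.4 kcal/mol, as far as that span reaches from the median; that margin is on the change of level alone.

For this step the rule yields 3.3 kcal/mol less 7.8 kcal/mol, that is -4.5 kcal/mol, where ωB97M-V/def2-TZVP gives -3.7 kcal/mol; the difference, 0.8 kcal/mol, is inside the margin.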